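Start with what sits on the reacting atoms in this step, `C[C@@H:9]1[N:8](O)[C:3](=O)[C@H:2]1N>>C/[CH:9]=[CH:2]/N.O=[C:3]=[N:8]O`. C9 carries a methyl group and one hydrogen, C2 an amino group and one hydrogen, C3 a doubly bonded oxygen, and N8 a hydroxyl group. Steps of two public data sets, computed anew, with the same pattern of forming, breaking and order-changing bonds between the same elements make up its class.

What are you looking at? The reactant `C[C@H:9]1[C@H:2](N)[C:3](=O)[N:8]1O` is a four-membered lactam, a cyclic amide. Go round the ring and you meet C2, C3, N8 and C9, with C9 bonded back to C2. C3 and N8 make up the amide link, and N8 is bonded to three heavy atoms: C3, C9 and the hydroxyl oxygen. C2 stands next to the carbonyl carbon, and C9 stands next to the ring nitrogen. Both C2 and C9 are stereocentres as drawn.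

Which bonds change? Two ring bonds break, C2-C3 and C9-N8, and you can check that they share no atom. No bond forms between atoms that stood apart. No hydrogen changes its atom, and none of the bonds to the methyl, amino or hydroxyl groups is among those that change. At the saddle point the reacting atoms form a ring of four atoms.

What comes out? You get two molecules. In `C/[CH:9]=[CH:2]/N`, an enamine, C2-C9 rises to a double bond, drawn trans, with the amino group on C2 and the methyl group on C9. In `O=[C:3]=[N:8]O`, an isocyanate, N8-C3 rises to a double bond; C3 bears its oxygen and N8 its hydroxyl group.

On geometries from B3LYP-D3(BJ)/def2-SVP throughout: electronic energies in the gas phase, with barriers from the minimum at the reactant end of the path. This step's barrier is 44.4 kcal/mol at M06-2X/def2-TZVP and 45.0 kcal/mol at ωB97M-V/def2-TZVP: it moves by +0.6 kcal/mol. Eight of ten of the 85 steps of its class computed alike show a move between -0.3 kcal/mol and +1.7 kcal/mol, with a median of +0.6 kcal/mol: this step lies inside that span. What to allow for on a next step of this class computed alike: 1.1 kcal/mol around the barrier at M06-2X/def2-TZVP with the class's median added, as in eight of ten or more of these steps. For this step the sum is 45.0 kcal/mol and the barrier at ωB97M-V/def2-TZVP 45.0 kcal/mol: 0.0 kcal/mol apart, within the allowance; with nothing added the two barriers lie 0.6 kcal/mol apart; this step is one of the 85 steps counted.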